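Student: The same two molecules can join in two ways here, so what sets the two saddle points apart, and how high is each barrier?

Let us read the drawings before any number. The reactants are `C=C=N` and `C=[C:2](C)[C:3]([CH3:7])=O`. In the small partner, written with labels as `N=[C:5]=[CH2:4]`, C4 is the terminal methylene carbon and C5 is the central carbon, doubly bonded to C4 on one side and to nitrogen on the other. In the ketone, C3 is the carbonyl carbon. It bears two carbon groups: the methyl carbon C7 and the isopropenyl carbon C2, which itself carries a methyl group and a terminal methylene group.

Both channels bond C4 to C3, and both hand one group from C3 over to C5. In channel 2, `N=[C:5]=[CH2:4].C=C(C)[C:3](=O)[CH3:7]>>[H]/N=[C:5](/[CH2:4][C:3](=O)C(=C)C)[CH3:7]`, C4-C3 forms, C7-C5 forms and C7-C3 breaks. In channel 1, `N=[C:5]=[CH2:4].C=[C:2](C)[C:3](C)=O>>[H]/N=[C:5](\[CH2:4][C:3](C)=O)[C:2](=C)C`, C3-C4 forms, C2-C5 forms and C3-C2 breaks. In each product C4-C5 is drawn as a single bond, and in each transition state the reacting atoms form a ring of four atoms. The fork lies in the group that moves: methyl or isopropenyl.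

From the structures alone, the forecaster pictured the migrating carbon as bonded in part to both C3 and C5 at the saddle point. It reasoned that a trigonal alkenyl carbon could share the electrons of its double bond with C5, while a saturated methyl carbon would have only one electron pair for the bridging. The forecaster thought the bond from C3 to the isopropenyl carbon would be somewhat stronger, but it reasoned that the better bridging should outweigh this. It also expected the channel 1 product to gain from an imine next to the remaining alkene. The forecaster expected that channel 1 would have the lower barrier.

A word on conventions: energies are given in electronic energy at B3LYP-D3/TZVP in the gas phase, unless something else is named, and a barrier is counted from the separate reactants, each as the data set optimised it on its own. The energies are the RGD1 data set's own, at B3LYP-D3/TZVP; the set assigned each saddle point to its reaction with a trained classifier and reports no path followed from any of them at a DFT level; bond orders and charges are ours, at B3LYP-D3(BJ)/def2-SVP on the data set's geometries. On which barrier lies where: the blind forecast that channel 1 would have the lower barrier holds: the barrier in electronic energy at B3LYP-D3/TZVP in the gas phase (above the separate reactants, each as the data set optimised it on its own) on channel 1, 60.6 kcal/mol, is lower than that on channel 2, 64.3 kcal/mol. As for the size of the gap, the blind forecast of 4.0 kcal/mol for the gap by which channel 1 would lie below the other, both barriers taken in electronic energy at B3LYP-D3/TZVP in the gas phase (above the separate reactants, each as the data set optimised it on its own), came out 0.3 kcal/mol too large, which counts as a hit.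

Now the geometries, channel 2 to begin with. Its optimised saddle point has 1.61 Å for C4-C3 and 2.36 Å for C7-C5 and 1.93 Å for C7-C3 at the transition state of channel 2. For what comes next, charges are IAO charges and bond orders are Wiberg bond orders in the IAO basis, at B3LYP-D3(BJ)/def2-SVP on the data set's geometries. Among these bonds, at the transition state of channel 2, C7-C5 is less advanced than C4-C3, and C4-C3 is further along than C7-C3 at the transition state of channel 2.

Channel 1 shows 1.66 Å for C3-C4 and 2.09 Å for C2-C5 and 1.78 Å for C3-C2 at the transition state of channel 1. There, at the transition state of channel 1, C2-C5 is less advanced than C3-C4, and C3-C4 is further along than C3-C2 at the transition state of channel 1. For both saddle points, the transition state is central in both channels.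

What do the charges say? The two channels are about the same in the charge on C3 and the charge on C4, all at the transition state. The migrating carbon carries a charge of -0.54 e on C7 at the transition state of channel 2, against a charge of -0.07 e on C2 at the transition state of channel 1. At the receiving carbon, the charge on C5 at the transition state of channel 1, 0.32 e, is more negative than that at the transition state of channel 2, 0.35 e.

On the product side, the reaction energy in electronic energy at B3LYP-D3/TZVP in the gas phase (between the molecules of the two sides, each as the data set optimised it on its own) on channel 1, -27.4 kcal/mol, and that on channel 2, -28.3 kcal/mol, are about the same.

That leaves the barriers themselves: channel 1 has the lower barrier of the two channels told here, and the barrier in electronic energy at B3LYP-D3/TZVP in the gas phase (above the separate reactants, each as the data set optimised it on its own) of channel 2 lies 3.7 kcal/mol above that of channel 1.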